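The forecaster could see the two drawn structures, the list of bonds that change, and the method and medium of the calculation. It could see no energy, no distance and no bond order. The starting material is `C[O:5][C@@H:8](N)[C@H:2]1C[O:3]1`, a three-membered cyclic ether whose ring carbon C2 is joined to C8, a carbon that bears an amino group and the methoxy oxygen O5. The product is `C[O:5][C@H:2]1C[O:3][C@@H:8]1N`, a four-membered cyclic ether. To get from one to the other, C2-O3 breaks and C8-O5 breaks, while C8-O3 forms and C2-O5 forms. The methoxy group moves over to the neighbouring carbon, and the ring oxygen takes the place it left.

The forecaster reasoned that the loosening of C8-O5 should put positive character on C8, and that the nitrogen lone pair should steady it. It expected C8-O5 to be the more stretched of the two breaking bonds for that reason. The forecaster thought that C2 had no such help, so C2-O3 should be stretched somewhat less. On the barrier, the forecaster argued that a neutral exchange of this kind should cost a great deal in a medium that would reward no separation of charge. It expected the amino group and the opening of the small ring to take something off that cost. The forecaster judged that the two ethers should lie close in energy and that breaking and forming should be balanced, so it expected a transition state midway between the two ends.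

Now to the optimised saddle point, where the reacting atoms form a ring of four atoms. Take the breaking bonds one at a time. The methoxy bond starts with C8-O5 measuring 1.43 Å at the reactant end of the path, and the saddle point has C8-O5 measuring 1.98 Å at the transition state. On this distance, the forecast of 2.05 Å for C8-O5 was 0.07 Å too long, which counts as a hit. The ring bond starts with C2-O3 measuring 1.42 Å at the reactant end of the path, and the calculation finds C2-O3 measuring 1.93 Å at the transition state. The forecast of 1.95 Å for C2-O3 was 0.02 Å too long, which counts as a hit.

The two forming bonds come next. In the same structure, C8-O3 at the transition state, 2.46 Å, is longer than C2-O5, 1.80 Å. For reference, the finished product shows C8-O3 measuring 1.46 Å at the product end of the path and C2-O5 measuring 1.39 Å.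

Distances alone say only so much about how far each bond has come, and bond orders help here. A note on definitions: bond orders are Wiberg bond orders in the IAO basis and charges are IAO charges, at B3LYP-D3(BJ)/def2-SVP. On the breaking side, C8-O5 has covered 69% of the way to its product bond order at the transition state, and C2-O3 has covered 63% of the way to its product bond order. On the forming side, C2-O5 has covered 44% of the way to its product bond order, whereas C8-O3 has covered 8% of the way to its product bond order. Breaking thus runs ahead of forming, though the forecaster had expected them to be balanced. Over the whole set, on average the four forming and breaking bonds stand at 46% of their change in bond order. As for where the saddle point lies between the two ends, the blind forecast that the transition state would be central holds: the saddle point is central.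

The ring oxygen is the atom to look at for charge. The computed values are -0.39 e on O3 at the reactant end of the path and -0.63 e on O3 at the transition state.

That leaves the energies, and the convention is needed here: barriers are counted from the minimum at the reactant end of the path; unless something else is named they are given in electronic energy, in the gas phase, at ωB97M-V/def2-TZVP//B3LYP-D3(BJ)/def2-SVP. The overall change comes out as a reaction energy of -4.3 kcal/mol in electronic energy between the minima at the two ends of the path at ωB97M-V/def2-TZVP//B3LYP-D3(BJ)/def2-SVP in the gas phase. At this level the step is somewhat more downhill than the forecast of ethers close in energy suggested. The climb depends on the functional, and two other values can be set down beforehand. One is a barrier of 55.2 kcal/mol in electronic energy above the minimum at the reactant end of the path at B3LYP-D3(BJ)/def2-SVP in the gas phase. Another is a barrier of 66.6 kcal/mol in electronic energy above the minimum at the reactant end of the path at M06-2X/def2-TZVP//B3LYP-D3(BJ)/def2-SVP in the gas phase. The reference value is a barrier of 60.7 kcal/mol in electronic energy above the minimum at the reactant end of the path at ωB97M-V/def2-TZVP//B3LYP-D3(BJ)/def2-SVP in the gas phase. Against that number, the blind forecast of 42.0 kcal/mol for the barrier in electronic energy above the minimum at the reactant end of the path at ωB97M-V/def2-TZVP//B3LYP-D3(BJ)/def2-SVP in the gas phase was 18.7 kcal/mol too low.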